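The step as drawn is `[CH:2](/[C@H](C(CCCCCCC)=O)C)=[N:1]/c1ccc(cc1)F.[C:10]([OH:8])([C@@H]1CCC[N:4]1[C:7]1CCOC[CH:5]=1)=O>>c1cc([NH:1][C@@H:2]([C@@H](C)C(=O)CCCCCCC)[C@@H:5]2COCC/[C:7]2=[N+:4]2/CCC[C@H]2[C:10]([O-:8])=O)ccc1F`. In the substrate, the imine carbon C2 carries one hydrogen and a branched carbon that bears a methyl group and a ketone, while N1 carries a para-fluorophenyl group. In the pyranone proline enamine, C7 carries the proline nitrogen N4, and C5 carries one hydrogen inside the oxygen-containing six-membered ring. The carboxylic acid, with C10, O8 and H8, sits on the ring carbon next to N4.

The change drawn is an addition of a proline enamine to an imine.

Which bonds change? C2-C5 forms, N1-H8 forms and H8-O8 breaks. C7-C5 drops to a single bond, N4-C7 turns into a double bond and C2-N1 becomes single. The product carries a positive formal charge on N4 and a negative one on O8.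

What would one expect for the height of the saddle point? The forecaster reasoned that attraction between the acid and N1, along with contact between the partners, would pull the saddle point down toward the separated reactants. It expected the developing charge separation to go unsupported, so the saddle point should lie above the separated reactants.

What would one expect for the overall balance? The forecaster reasoned that turning two pi bonds into a new sigma bond and an iminium pi bond should pay strongly. It expected the close charges of the product to give part of that back, so the step should come out downhill.

How high is the saddle point? Counting starts at the separate molecules, with gas-phase electronic energy, if nothing else is said. The source of both geometries and energies is a neural network potential named OrbMol v2. The computation returns a barrier of 4.9 kcal/mol in electronic energy above the separate molecules. The blind guess of 3.0 kcal/mol for the barrier in electronic energy above the separated molecules lay 1.9 kcal/mol too low. The barrier rests on one initial conformer.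

What changes with the kind of energy? The treatment of low modes after Grimme places each vibration's entropy between that of a harmonic oscillator and that of a free rotor, closer to the rotor the softer the vibration, and it leaves zero-point energy and enthalpy harmonic. Free energy (1 atm, 298 K, low modes after Grimme) in place of electronic energy lifts the barrier measured from the isolated molecules by 16.7 kcal/mol. The step then faces a barrier of 21.6 kcal/mol in free energy above the separated molecules.

From where is the barrier counted? From the partners' complex the electronic barrier is 15.6 kcal/mol higher than from the separated molecules. The step then faces a barrier of 20.5 kcal/mol in electronic energy above the partners' complex. In free energy it faces a barrier of 23.1 kcal/mol in free energy above the complex of the two partners.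

Where does the step lead? The step has a reaction energy of -14.5 kcal/mol in electronic energy between the separated, relaxed molecules of both sides. The blind guess of -12.0 kcal/mol for the reaction energy in electronic energy between the separated, relaxed molecules of the two sides turned out 2.5 kcal/mol too high. The step also shows a reaction energy of 1.1 kcal/mol in electronic energy between the path's two minima (the zero here is the complex, not the separated molecules). The potential imitates ωB97M-V in def2-TZVPD. To match DFT on steps of this kind, the energy of the saddle point was lowered by three tenths of a kcal/mol.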